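Take the step as drawn, `C[c:9]1[n:8][n:1][n:3](-c2cccc([N+](=O)[O-])c2)[n:5]1>>C[C:9]#[N+:5][N-:3]c1cccc([N+](=O)[O-])c1.[N:8]#[N:1]`, and begin with the bonds that have to go: C9-N8 breaks and N3-N1 breaks. What stands on each side? On the left you have one molecule, `Cc1nnn(-c2cccc([N+](=O)[O-])c2)n1`, and on the right you have two, `CC#[N+][N-]c1cccc([N+](=O)[O-])c1` and `N#N`. The step drawn here, read from left to right, is a loss of dinitrogen from a 2,5-disubstituted tetrazole to a nitrile imine.

Now walk round the ring with me. The reactant holds a ring of five atoms, one carbon and four nitrogens. Start at C9, the ring's one carbon, and you pass N8, N1, N3 and N5 on the way back round to it. Cut C9-N8 and N3-N1 and the ring falls into two fragments. Where does each atom go? N8 and N1 stand side by side in the ring, and they leave as the dinitrogen molecule. C9, N5 and N3 stay joined as a chain, with N5 in the middle, and that chain is the nitrile imine.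

Does any atom gain a new partner? None does: you can check every neighbour on the right against the ring on the left. What changes besides the two breaks? N1-N8 is a ring bond on the left and the triple bond of dinitrogen on the right. C9-N5 is a ring bond on the left and is drawn as a triple bond on the right. The nitrile imine as drawn carries a formal plus charge on N5 and a formal minus charge on N3.

And what sits on these atoms? C9 bears a methyl group, and it keeps that group through the step. N3 bears a phenyl ring, which stays on N3, and that phenyl ring carries a nitro group at a meta position. N5, N8 and N1 bear no substituent at all. Look at the two bonds that break once more. C9-N8 joins the carbon with the methyl group to a bare nitrogen, and N3-N1 joins the nitrogen with the phenyl ring to a bare nitrogen.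

At B3LYP-D3(BJ)/def2-SVP in the gas phase: electronic energies, counted from the minimum at the reactant end of the path; a bond's progress is the share made of its change in Wiberg bond order between the path's two ends. 36.9 kcal/mol is the barrier, +15.1 kcal/mol the reaction energy. The saddle point in numbers: C9-N8 1.77 Å (bond order 0.54) and N3-N1 2.19 Å (bond order 0.30). 67%: so far, on the mean, the two breaking bonds have come at the saddle point; over 74 steps of the class, computed alike, the median is 68%, and the middle eight tenths run from 67% to 71%: this step lies at the lower edge of that span, within a point of its end. Halved at the median of their reaction energies, +20.4 kcal/mol, these steps show a median of 68% at the saddle points of the less uphill half and of 69% in the other half: within a point of each other: in this class the two halves do not part; this step is of the less uphill half. Three classes, computed alike and ordered by their median reaction energies, each with that median and, behind it, the median of how far the bonds have come at its saddle points: 205 steps of the kind a 1,3-dipolar cycloaddition of a nitrile sulfide to an alkyne: -75.4 kcal/mol, 18%; 66 steps of the kind a transfer of two hydrogens from formic acid to a carbonyl group, drawn as one step: -17.7 kcal/mol, 42%; this step's own class, 74 steps: +20.4 kcal/mol, 68%. In this step's class the bonds have come within 3 points of the class's median in eight of ten or more of the steps: so much to allow for on a next step of the class.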